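Student: Looking at `C[C:6](C)=[N+:7]=[N-:3].C/[CH:1]=[CH:5]/[N+](=O)[O-]>>C[C:6]1(C)[N:7]=[N:3][C@@H:1](C)[C@@H:5]1[N+](=O)[O-]`, which bonds have to be made and broken, and what does each reacting atom carry?

Tutor: Start with the bonds. Two have to form, C6-C5 and N3-C1. C6-N7 drops to a single bond, and C5-C1 drops to a single bond. The step drawn here, read from left to right, is a 1,3-dipolar cycloaddition of a diazo compound to an alkene.

Take the partners one at a time. The diazo compound is `C[C:6](C)=[N+:7]=[N-:3]`. Its reacting chain runs C6, N7, N3. C6 carries two methyl groups and no hydrogen, N7 carries the formal positive charge, and N3, at the end of the chain, carries the formal negative charge. The alkene is `C/[CH:1]=[CH:5]/[N+](=O)[O-]`, drawn trans. C1 carries a methyl group and one hydrogen, C5 carries a nitro group and one hydrogen, and these two substituents stand on opposite sides of the C5-C1 double bond. The nitro group has no bond on the list of changes.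

Now pair the ends. C6 bonds to C5, the carbon with the nitro group, and N3 bonds to C1, the carbon with the methyl group. The product is `C[C@@H:1]1[N:3]=[N:7][C:6](C)(C)[C@H:5]1[N+](=O)[O-]`, in which the two new bonds close a five-membered ring of C6, N7, N3, C1 and C5. The two nitrogens are drawn doubly bonded in this ring, and neither carries a formal charge. C6 keeps both methyl groups as a ring carbon, and C1 and C5 are drawn as stereocentres.

The geometries come from B3LYP-D3(BJ)/def2-SVP; the barriers, electronic energies in the gas phase, count from the complex of the two partners. From the separated molecules this step's barrier at B3LYP-D3(BJ)/def2-SVP reads 1.5 kcal/mol; they first bind to a complex 10.9 kcal/mol below them, and from that complex the barriers here are counted. The depth of the complex is no sharp number here: in a double-zeta basis close partners borrow each other's basis functions, and that lowers both the complex and the transition state by a few kcal/mol against the separated molecules. Between B3LYP-D3(BJ)/def2-SVP and B3LYP-D3(BJ)/def2-TZVP this step's barrier moves by +0.3 kcal/mol: from 12.4 kcal/mol to 12.7 kcal/mol. For that change the class's median is +1.0 kcal/mol over 674 steps computed alike; eight of ten lie between +0.4 kcal/mol and +1.7 kcal/mol; this step lies under the lower end of that span. In eight of ten or more of these steps the class's median, added to the barrier at B3LYP-D3(BJ)/def2-SVP, gave the barrier at B3LYP-D3(BJ)/def2-TZVP to within 0.7 kcal/mol: on a next step of the class computed alike allow for that much. This step's own sum, 13.4 kcal/mol, misses its barrier at B3LYP-D3(BJ)/def2-TZVP by 0.7 kcal/mol: within the allowance; the allowance is the longer of the span's two sides, so a step beyond the span's nearer end can still lie within the allowance; without the median added the miss is 0.3 kcal/mol; this step is one of the 674 steps counted.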